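Start with what the drawing alone can tell. The dipole `C=[N+]1CCC(=O)[N-]1` is a five-membered ring with a formal positive charge on one ring nitrogen and a formal negative charge on the other, and the partner in the methoxy member is the alkene `C/C=C/OC`. The step as drawn, with its labels, is `O=C1CC[N+:1](=[CH2:2])[N-:8]1.CO/[CH:4]=[CH:3]/C>>CO[C@H:4]1[N:8]2C(=O)CC[N:1]2[CH2:2][C@@H:3]1C`. C2 is a methylene carbon on N1, and N8 stands next to the carbonyl carbon. Two bonds form, C2-C3 and N8-C4. C3 carries a methyl group and C4 carries the methoxy group. In the methyl member, with the alkene `C/[CH:3]=[CH:4]/C` as partner, C4 carries a methyl group and nothing else has changed. The varied group sits directly on an atom that gains a bond.

What should that one group do? From the structures, the methoxy group would be expected to polarise the double bond. The forecaster reasoned that C3 would be the electron-rich end and would meet the electrophilic C2. It reasoned that C4 would meet the anionic N8 in the same matched way. The forecaster thought the methyl groups of the other alkene would polarise it little and would interact more weakly with the dipole. The forecaster expected the methoxy member to have the lower barrier, and it guessed a definite size for the gap.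

Energies are given in electronic energy at ωB97M-V/def2-TZVP//B3LYP-D3(BJ)/def2-SVP in the gas phase and a barrier is counted from the separated molecules, unless something else is named. Where a member can go endo or exo, its exo transition state is the one taken; the endo paths are not compared here. Endo and exo go by the alkene's methyl group here, and not by the group that is varied. The blind forecast that the methoxy member would have the lower barrier holds: the barrier in electronic energy above the separated molecules at ωB97M-V/def2-TZVP//B3LYP-D3(BJ)/def2-SVP in the gas phase for the methoxy member, 10.1 kcal/mol, is lower than that for the methyl member, 12.1 kcal/mol. On the size of the gap, the blind forecast of 4.0 kcal/mol for the gap by which the methoxy member would lie below the other, both barriers taken in electronic energy above the separated molecules at ωB97M-V/def2-TZVP//B3LYP-D3(BJ)/def2-SVP in the gas phase, came out 2.0 kcal/mol too large, which counts as a hit. Going from methyl to methoxy at C4, the barrier in electronic energy above the separated molecules at ωB97M-V/def2-TZVP//B3LYP-D3(BJ)/def2-SVP in the gas phase of the methoxy member lies 2.0 kcal/mol below that of the methyl member.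

Now the transition states, and what has to be known about each. The bond orders are of Wiberg's kind, in the IAO basis and the charges are IAO charges, at B3LYP-D3(BJ)/def2-SVP. The varied group stands on C4. The bond to ask about next is N8-C4. How long is it in each member? N8-C4 at the transition state of the methyl member, 2.35 Å, is shorter than that bond at the transition state of the methoxy member, 2.45 Å. What of the other new bond, C2-C3, which forms at the neighbour of C4? In the calculation, C2-C3 at the transition state of the methoxy member, 2.05 Å, is shorter than that bond at the transition state of the methyl member, 2.12 Å. Which of the two bonds has come further in the methoxy member? At the transition state of the methoxy member, C2-C3 is further along than N8-C4. Where on the path does each saddle point stand? The transition state is early in both members.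

A length is silent on charge. The reacting atoms need checking one by one, beginning at the atom that bears the varied group. The charge on C4 at the transition state of the methyl member, -0.07 e, is more negative than that at the transition state of the methoxy member, 0.11 e. Across the forming bond, the charge on N8 at the transition state of the methoxy member, -0.35 e, is more negative than that at the transition state of the methyl member, -0.31 e. The neighbouring carbon gets the same check: the charge on C3 at the transition state of the methyl member, -0.16 e, is more positive than that at the transition state of the methoxy member, -0.19 e. The remaining reacting carbon completes the round: the charge on C2 at the transition state of the methyl member, -0.16 e, and that at the transition state of the methoxy member, -0.15 e, are about the same.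

Where does each member end up? The reaction energy in electronic energy between the separate, relaxed molecules of the two sides at ωB97M-V/def2-TZVP//B3LYP-D3(BJ)/def2-SVP in the gas phase for the methyl member, -46.3 kcal/mol, and that for the methoxy member, -47.0 kcal/mol, are about the same. And the two barriers at the level of the geometries? The barrier in electronic energy above the separated molecules at B3LYP-D3(BJ)/def2-SVP in the gas phase for the methoxy member, 4.5 kcal/mol, is lower than that for the methyl member, 6.9 kcal/mol.

Does the N8-C4 distance at the transition state go along with the barrier in this pair?

In this pair the lower barrier in electronic energy above the separated molecules at ωB97M-V/def2-TZVP//B3LYP-D3(BJ)/def2-SVP in the gas phase goes with the longer N8-C4 distance at the transition state.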